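`Cc1ccc([C@@H:6]([CH:8]=[CH2:2])[O:7][C:3]#[N:1])cc1`

How does the barrier of this rearrangement change when the group on C6 is 4-methylphenyl in one reactant and (trimethylsilyl)methyl in the other?

Start with the drawings. In both reactants C6 bears O7, which carries the cyano carbon C3 and its nitrogen N1, and C6 also bears the vinyl unit C8 and C2. In `[CH2:2]=[CH:8][C@@H:6]([O:7][C:3]#[N:1])c1ccc(C)cc1` the third group on C6 is a 4-methylphenyl ring, joined through a ring carbon. In `[CH2:2]=[CH:8][C@H:6](C[Si](C)(C)C)[O:7][C:3]#[N:1]` it is a (trimethylsilyl)methyl group, joined through its methylene. The varied group therefore sits on an atom that loses a bond: O7-C6 breaks and N1-C2 forms in the same step, and the reacting atoms form a ring of six atoms at the transition state. C6-C8 and O7-C3 rise to double bonds, C8-C2 drops to a single bond and C3-N1 drops from a triple to a double bond.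

The forecaster reasoned that C6 would carry a partial positive charge at the transition state and would begin to flatten toward its double bond. It reasoned that the 4-methylphenyl ring would spread that charge by conjugation and would also conjugate with the forming C6-C8 double bond. The forecaster expected the carbon-silicon bond of the other group to feed the emerging empty orbital at C6, but it judged that this help would count for less than conjugation with the ring. The forecaster concluded that the 4-methylphenyl member would have the lower barrier, and it expected the silyl group to narrow the gap.

The level is ωB97M-V/def2-TZVP//B3LYP-D3(BJ)/def2-SVP in the gas phase and the energies are given in electronic energy, unless something else is named; a barrier is counted from the minimum at the reactant end of the path. The blind forecast that the 4-methylphenyl member would have the lower barrier holds: the barrier in electronic energy above the minimum at the reactant end of the path at ωB97M-V/def2-TZVP//B3LYP-D3(BJ)/def2-SVP in the gas phase for the (trimethylsilyl)methyl member, 15.4 kcal/mol, is higher than that for the 4-methylphenyl member, 14.3 kcal/mol. On the size of the gap, the blind forecast of 2.0 kcal/mol for the gap by which the 4-methylphenyl member would lie below the other, both barriers taken in electronic energy above the minimum at the reactant end of the path at ωB97M-V/def2-TZVP//B3LYP-D3(BJ)/def2-SVP in the gas phase, came out 0.9 kcal/mol too large, which counts as a hit. The barrier in electronic energy above the minimum at the reactant end of the path at ωB97M-V/def2-TZVP//B3LYP-D3(BJ)/def2-SVP in the gas phase of the 4-methylphenyl member lies 1.1 kcal/mol below that of the (trimethylsilyl)methyl member.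

Now the two transition states. Bond orders are Wiberg bond orders in the IAO basis and charges are IAO charges, at B3LYP-D3(BJ)/def2-SVP. The group stands on C6. The bond to ask about next is O7-C6, set beside N1-C2. The calculation finds that O7-C6 is further along than N1-C2 at the transition state of the 4-methylphenyl member, and at the transition state of the (trimethylsilyl)methyl member, N1-C2 is less advanced than O7-C6.

How evenly do the two bonds change? The synchronicity at the transition state of the (trimethylsilyl)methyl member, 0.39, is larger than that at the transition state of the 4-methylphenyl member, 0.29. For the remaining quantities at the saddle point, the two members are about the same in the mean share of their change in bond order that the two forming and breaking bonds have made, the charge on N1, the charge on O7, the charge on C6 and the charge on C2, all at the transition state. As for its place on the path, the transition state is early in both members.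

Where the step ends comes next: the reaction energy in electronic energy between the minima at the two ends of the path at ωB97M-V/def2-TZVP//B3LYP-D3(BJ)/def2-SVP in the gas phase for the 4-methylphenyl member, -28.3 kcal/mol, is lower than that for the (trimethylsilyl)methyl member, -24.8 kcal/mol.

Two further barriers remain to be read. The 4-methylphenyl member comes to a barrier of 8.6 kcal/mol in electronic energy above the minimum at the reactant end of the path at B3LYP-D3(BJ)/def2-SVP in the gas phase for the 4-methylphenyl member, and the (trimethylsilyl)methyl member comes to a barrier of 10.6 kcal/mol in electronic energy above the minimum at the reactant end of the path at B3LYP-D3(BJ)/def2-SVP in the gas phase for the (trimethylsilyl)methyl member.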